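Start with what the drawn structures carry, and trust nothing else yet. In `C[C:7](C)=[C:1]=O`, C7 bears two methyl groups and is double-bonded to C1, the carbon that holds the oxygen. In `[CH2:9]=[C:8]=O`, C9 is a methylene end with two hydrogens, double-bonded to C8, which holds the other oxygen. The product `C[C:7]1(C)[C:8](=O)[CH2:9][C:1]1=O` is a four-membered ring, with its atoms in the sequence C7, C8, C9, C1. Both methyl groups stay on C7, and C8 and C1 each keep their oxygen. C9-C1 forms as a new bond, and so does C8-C7. C9-C8 drops to a single bond, and C7-C1 drops to a single bond.

The step drawn here, read from left to right, is a [2+2] cycloaddition of two ketenes to a cyclobutane-1,3-dione.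

What has to be known before any energy can be trusted? The first thing is where the structures come from. The saddle point and the minima on both sides were optimised at B3LYP-D3(BJ)/def2-SVP, and every other level here is a single point on those geometries. That leaves open questions. How high is the barrier at the level of the geometry? What does each of the other levels give for this same saddle point? How far do those numbers stand from the first one?

Barriers are counted from the separated molecules; unless something else is named they are given in electronic energy, in the gas phase, at B3LYP-D3(BJ)/def2-SVP. For the optimised saddle point, the calculation gives a barrier of 18.2 kcal/mol in electronic energy above the separated molecules at B3LYP-D3(BJ)/def2-SVP in the gas phase. What do the single points add? The first of them brings a barrier of 23.5 kcal/mol in electronic energy above the separated molecules at B3LYP/def2-SVP//B3LYP-D3(BJ)/def2-SVP in the gas phase. Another functional enters with the next level, which delivers a barrier of 21.8 kcal/mol in electronic energy above the separated molecules at M06-2X/6-311+G(d,p)//B3LYP-D3(BJ)/def2-SVP in the gas phase. Another basis set on that functional yields a barrier of 22.9 kcal/mol in electronic energy above the separated molecules at M06-2X/def2-TZVP//B3LYP-D3(BJ)/def2-SVP in the gas phase.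

A barrier is only one end of the question. What of the whole step, from the two relaxed molecules on the left to the ring on the right? The level of the geometry has a reaction energy in electronic energy between the separate, relaxed molecules of the two sides at B3LYP-D3(BJ)/def2-SVP in the gas phase that comes to -28.7 kcal/mol. The first single point brings a reaction energy in electronic energy between the separate, relaxed molecules of the two sides at B3LYP/def2-SVP//B3LYP-D3(BJ)/def2-SVP in the gas phase that comes to -23.3 kcal/mol. The next level delivers a reaction energy in electronic energy between the separate, relaxed molecules of the two sides at M06-2X/6-311+G(d,p)//B3LYP-D3(BJ)/def2-SVP in the gas phase that comes to -28.0 kcal/mol. The remaining one yields a reaction energy in electronic energy between the separate, relaxed molecules of the two sides at M06-2X/def2-TZVP//B3LYP-D3(BJ)/def2-SVP in the gas phase that comes to -25.4 kcal/mol.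

A careful reader still wants the distance between levels for the barrier, stated level by level. How large is each shift, and in which direction does it run? Taking the levels in the same order, going from B3LYP-D3(BJ)/def2-SVP to B3LYP/def2-SVP//B3LYP-D3(BJ)/def2-SVP, in electronic energy in the gas phase, raises the barrier, counted from the separated molecules, by 5.3 kcal/mol. In the next place, going from B3LYP-D3(BJ)/def2-SVP to M06-2X/6-311+G(d,p)//B3LYP-D3(BJ)/def2-SVP, in electronic energy in the gas phase, raises the barrier, counted from the separated molecules, by 3.6 kcal/mol. Finally, going from B3LYP-D3(BJ)/def2-SVP to M06-2X/def2-TZVP//B3LYP-D3(BJ)/def2-SVP, in electronic energy in the gas phase, raises the barrier, counted from the separated molecules, by 4.7 kcal/mol.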